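Nothing here is taken on trust, the drawing included. In `C/[CH:4]=[CH:7]/[CH2:5][SiH:6](C)C>>C[C@@H:4]([CH:7]=[CH2:5])[SiH:6](C)C`, one bond has to be made, Si6-C4, and one has to be broken, Si6-C5. As drawn, from left to right, this step is a 1,3-silyl shift of an allylsilane.

Check that against the atoms. On the left, Si6 carries two methyl groups and a hydrogen and is bonded to the methylene end C5. C5 is joined to C7, and C7 is double-bonded to C4, which bears a methyl group and a hydrogen. On the right, Si6 is bonded to C4 and keeps its two methyl groups and its hydrogen. C4 now carries Si6, its methyl group, its hydrogen and C7, and it is a stereocentre as drawn. C7 is double-bonded to C5, now a terminal methylene. The carbons C5, C7 and C4 stay connected as a chain, so Si6 travels from one end of that chain to the other. In the same step, C5-C7 rises to a double bond and C7-C4 drops to a single bond.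

Any claim about this move needs a yardstick. For the numbers below, unless something else is named, an energy here is an electronic energy at B3LYP-D3(BJ)/def2-SVP in the gas phase, and a barrier is counted from the minimum at the reactant end of the path. For the bonds, the bond orders are of Wiberg's kind, in the IAO basis. The path runs in one stage.

Now to the silicon and its two carbons. How long are Si6-C4 and Si6-C5 at a point on the climb, and how strongly bonded? In the calculation, 24% into the stretch of the path in which the bonds change, the electronic energy at B3LYP-D3(BJ)/def2-SVP in the gas phase stands at 39.7 kcal/mol above the minimum at the reactant end of the path; Si6-C4 is 2.62 Å long (bond order 0.07), Si6-C5 is 2.05 Å long (0.61).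

Where does the transition state lie? On the computed path, the transition state comes at 52% of the stretch of the path in which the bonds change. How far have the bond changes come there? Judged by how far the bond changes have come, the transition state is central. How high is the top, then? The calculation puts the climb at a barrier of 51.2 kcal/mol in electronic energy above the minimum at the reactant end of the path at B3LYP-D3(BJ)/def2-SVP in the gas phase. The same saddle point carries a barrier of 49.1 kcal/mol in electronic energy above the minimum at the reactant end of the path at ωB97M-V/def2-TZVP//B3LYP-D3(BJ)/def2-SVP in the gas phase.

And Si6 at that saddle point: how far does it stand from C4 and from C5? Along the computed path, 52% into the stretch of the path in which the bonds change, the electronic energy at B3LYP-D3(BJ)/def2-SVP in the gas phase stands at 51.2 kcal/mol above the minimum at the reactant end of the path; Si6-C4 is 2.35 Å long (bond order 0.26), Si6-C5 is 2.35 Å long (0.24).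

At 52% of that stretch the path is not yet at its end: the energy there lies 47.8 kcal/mol above the minimum at the product end of the path. The calculation gives a reaction energy of 3.4 kcal/mol in electronic energy between the minima at the two ends of the path at B3LYP-D3(BJ)/def2-SVP in the gas phase.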